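How high is the barrier of the step `F/[CH:8]=[CH:9]/[CH:7]=[CH2:4].c1cc(C[CH:1]=[O:6])ccn1>>F[C@H:8]1[CH:9]=[CH:7][CH2:4][O:6][C@H:1]1Cc1ccncc1`, and which number deserves that name?

Fluorine is bonded to C8, one end of the four-carbon chain C8, C9, C7, C4, and the other end, C4, is a methylene end. C1 is the aldehyde carbon, double-bonded to O6, and a methylene group links C1 to a pyridine ring. In the product, C8-C1 and C4-O6 are new bonds, C9-C7 rises to a double bond, and C8-C9, C4-C7 and C1-O6 drop to single bonds. The product ring holds six atoms, one of them O6.

The step drawn here, read from left to right, is a hetero-Diels-Alder reaction of a diene with a heterodienophile.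

The forecaster reasoned that the carbonyl group would be a modest acceptor because the methylene spacer cuts it off from conjugation with the ring. The forecaster judged that the fluorine on C8 would do little to raise the nucleophilicity of the diene. The barrier was expected to be typical for unactivated partners. The change of two pi bonds into two sigma bonds should release energy, but the forecaster thought the strong carbonyl pi bond would keep that gain below the all-carbon case.

For what follows, unless something else is named, barriers are counted from the separated molecules and given in electronic energy, in the gas phase, at ωB97M-V/def2-TZVP//B3LYP-D3(BJ)/def2-SVP. The calculation gives a 23.9 kcal/mol barrier in electronic energy above the separated molecules at ωB97M-V/def2-TZVP//B3LYP-D3(BJ)/def2-SVP in the gas phase. As for the barrier, the blind forecast of 27.0 kcal/mol for the barrier in electronic energy above the separated molecules at ωB97M-V/def2-TZVP//B3LYP-D3(BJ)/def2-SVP in the gas phase turned out 3.1 kcal/mol too high.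

Now the kinds of energy for this one saddle point. Next stands a 26.3 kcal/mol barrier in electronic energy with zero-point energy above the separated molecules at ωB97M-V/def2-TZVP//B3LYP-D3(BJ)/def2-SVP in the gas phase. The enthalpy of activation is the heat content of the transition state minus that of the reactants, with zero-point and thermal motion included. Enthalpy then gives a 25.2 kcal/mol barrier in enthalpy above the separated molecules at ωB97M-V/def2-TZVP//B3LYP-D3(BJ)/def2-SVP in the gas phase. Free energy brings a 40.2 kcal/mol barrier in free energy (harmonic, 1 atm) above the separated molecules at ωB97M-V/def2-TZVP//B3LYP-D3(BJ)/def2-SVP in the gas phase. The treatment of the low modes leads to a 40.8 kcal/mol barrier in free energy (low modes after Grimme, 1 atm) above the separated molecules at ωB97M-V/def2-TZVP//B3LYP-D3(BJ)/def2-SVP in the gas phase. A change of standard state leads to a 38.9 kcal/mol barrier in free energy (low modes after Grimme, 1 M) above the separated molecules at ωB97M-V/def2-TZVP//B3LYP-D3(BJ)/def2-SVP in the gas phase. The harmonic counterpart is a 38.3 kcal/mol barrier in free energy (harmonic, 1 M) above the separated molecules at ωB97M-V/def2-TZVP//B3LYP-D3(BJ)/def2-SVP in the gas phase.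

What remains is the zero of the count. From the complex that the two molecules form, the calculation has a 27.8 kcal/mol barrier in electronic energy above the complex of the two partners at ωB97M-V/def2-TZVP//B3LYP-D3(BJ)/def2-SVP in the gas phase. That same zero gives a 31.8 kcal/mol barrier in free energy (low modes after Grimme, 1 M) above the complex of the two partners at ωB97M-V/def2-TZVP//B3LYP-D3(BJ)/def2-SVP in the gas phase. The distance between the two zeros has its own figure. Counted from the complex of the two partners the barrier in electronic energy at B3LYP-D3(BJ)/def2-SVP in the gas phase is 5.7 kcal/mol higher than counted from the separated molecules. One caution: in a basis of this size each partner borrows the other's basis functions once the two are close, which lowers the complex and the transition state by a few kcal/mol against the separated molecules (basis-set superposition).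

Last comes where the step leads. The path ends with a reaction energy that comes to -21.8 kcal/mol in electronic energy between the minima at the two ends of the path at ωB97M-V/def2-TZVP//B3LYP-D3(BJ)/def2-SVP in the gas phase. The geometry level has a reaction energy that comes to -20.4 kcal/mol in electronic energy between the minima at the two ends of the path at B3LYP-D3(BJ)/def2-SVP in the gas phase. The two sides show a reaction energy that comes to -30.0 kcal/mol in electronic energy between the separate, relaxed molecules of the two sides at ωB97M-V/def2-TZVP//B3LYP-D3(BJ)/def2-SVP in the gas phase. The blind forecast of -16.0 kcal/mol for the reaction energy in electronic energy between the separate, relaxed molecules of the two sides at ωB97M-V/def2-TZVP//B3LYP-D3(BJ)/def2-SVP in the gas phase turned out 14.0 kcal/mol too high.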